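`C/[C:7]([C:6]#N)=[CH:9]/[N:2](C)O`

The ring in which the bonds change is a ring of four atoms at the saddle point of this step, N2, C6, C7 and C9, and the reaction as drawn is `C/[C:7]([C:6]#N)=[CH:9]/[N:2](C)O>>C[N:2](O)[C:6]#N.C[C:7]#[CH:9]`. A carbon-nitrogen bond forms, a carbon-carbon bond breaks, a carbon-nitrogen bond breaks and a carbon-carbon double bond becomes a triple bond: this step and the other members of its class, steps that start from one molecule, taken from a public data set and computed anew, share this pattern of bonds. Of a structure only the changing bonds, and which of them have an atom in common, decide on membership; 10 non-hydrogen atoms is the largest member's size.

The reactant is a single open-chain molecule built around the double bond C7-C9, and no atom in the drawing carries a formal charge. C7 bears a methyl group and the cyano group, whose carbon is C6, joined to C7 by a single bond. C9 bears one hydrogen and the nitrogen N2, and N2 bears a methyl group and a hydroxyl group. The drawing fixes the configuration of the double bond: the methyl group on C7 stands trans to N2, and C6 stands cis to N2. In the step, C7-C6 breaks and N2-C6 forms, and the cyano group passes from C7 to N2. N2-C9 also breaks, which parts the one molecule into two, and C7-C9 rises to a triple bond. The products are a cyanamide, whose N2 now bears the cyano, methyl and hydroxyl groups, and propyne, whose C7 bears the methyl group and whose C9 bears the hydrogen at the two ends of the new triple bond.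

In this class one molecule passes through the saddle point; its barriers here are measured from the minimum at the reactant end of the path, at B3LYP-D3(BJ)/def2-SVP, on that level's own geometries and harmonic frequencies, the gas ideal at 1 atm, 298.15 K. To the electronic barrier are added the changes in zero-point energy and thermal enthalpy and the entropy term, which is minus the temperature times the change in entropy. A correction of -3.1 kcal/mol leads from this step's barrier of 93.5 kcal/mol in electronic energy to 90.4 kcal/mol in free energy. The class is counted over 50 steps: their median correction is -2.6 kcal/mol, and four in five of them fall between -4.0 kcal/mol and -1.3 kcal/mol; the step told here lies inside that range. The rule to carry over: electronic barrier less 2.6 kcal/mol gives the barrier in free energy, within 1.4 kcal/mol for at least four in five counted steps. Here: 93.5 kcal/mol less 2.6 kcal/mol leaves 90.9 kcal/mol, against 90.4 kcal/mol computed: 0.5 kcal/mol apart, inside the margin.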